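`C=[CH:9][O:6]O.C/[CH:1]=[CH:8]\N`

The bonds C1-C9 and C8-O6 have to be made and the bond C9-O6 has to be broken in the reaction `C=[CH:9][O:6]O.C/[CH:1]=[CH:8]\N>>C=[CH:9][C@@H:1](C)[C@@H:8](N)[O:6]O`. What changes in this step is this: a carbon-carbon bond forms, a carbon-oxygen bond forms, a carbon-oxygen bond breaks and a carbon-carbon double bond becomes a single bond; the class of this step holds steps that start from two molecules, taken from a public data set and computed anew, that share one pattern of such changes with it. The class takes in which changing bonds share an atom and leaves out all else in a structure; in size the members go up to 10 non-hydrogen atoms. One molecule, `C=[CH:9][O:6]O`, is a hydroperoxide with its oxygen O6 set directly on a vinyl group: C9 carries O6, one hydrogen and a double bond to a terminal methylene carbon, and O6 carries the hydroxyl group. The other molecule, `C/[CH:1]=[CH:8]\N`, is a propene with an amino group on its end carbon: C8 carries the amino group and one hydrogen, C1 carries a methyl group and one hydrogen, and the amino and methyl groups stand cis across the C8-C1 double bond as drawn. C8-C1 drops to a single bond in the product. At the saddle point the reacting atoms C1, C8, O6 and C9 form a ring of four atoms. New in the product are the vinyl group on C1 and the hydroperoxy group on C8, and both carbons are drawn as stereocentres with a defined configuration. Geometries from B3LYP-D3(BJ)/def2-SVP; on them electronic energies in the gas phase, barriers from the separated molecules. The barrier of this step: 52.8 kcal/mol at M06-2X/def2-TZVP; 50.7 kcal/mol at ωB97M-V/def2-TZVP; the move, -2.1 kcal/mol. That move has a median of -2.8 kcal/mol in its class (179 steps computed alike) and runs from -4.1 kcal/mol to -1.7 kcal/mol in eight of ten: this step lies inside that span. With the median of the class added, the barrier at M06-2X/def2-TZVP met the one at ωB97M-V/def2-TZVP within 1.3 kcal/mol in eight of ten or more of the counted steps; the same sum and allowance serve for a next step computed alike. With nothing added this step's barriers at M06-2X/def2-TZVP and at ωB97M-V/def2-TZVP lie 2.1 kcal/mol apart; adding the median gives 50.0 kcal/mol and leaves 0.7 kcal/mol: within the allowance. This step belongs to the 179 steps counted.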